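The question is what the barrier of the step `COC[C:9]#[N+:3][CH-:6]/[CH:7]=[CH:5]/C>>COC[C:9]1=[N:3][CH:6]=[CH:7][C@H:5]1C` amounts to, and from which starting point it is counted.

The one bond that has to be made is C9-C5; as drawn, no bond has to be broken outright. The atoms C9, N3, C6, C7 and C5 form an open chain, and C9-C5 joins its two ends. C6-C7 rises to a double bond. C7-C5 drops to a single bond. The triple bond at C9 appears as a double bond in the product. The reactant is drawn with a formal positive charge on N3 and a formal negative charge on C6, and the product is drawn with no formal charges. C9 carries the methoxymethyl group throughout, and C5 carries the methyl group and becomes a stereocentre as drawn. The product holds a five-membered ring of one nitrogen and four carbons.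

The step drawn here, read from left to right, is a 1,5-electrocyclisation of a C-vinyl nitrile ylide.

Three things are open. How high does the saddle point stand? From which point is that height counted? How far does the figure move when other levels are applied to the same geometries?

Unless something else is named, an energy here is an electronic energy at ωB97M-V/def2-TZVP on geometries from B3LYP-D3(BJ)/def2-SVP in the gas phase and a barrier is counted from the reactant at its lowest located minimum.

On this convention, the ring closure has a 10.3 kcal/mol barrier at ωB97M-V/def2-TZVP//B3LYP-D3(BJ)/def2-SVP in the gas phase, in electronic energy, above the reactant at its lowest located minimum.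

The starting point comes next. The path itself also ends, on the reactant side, in a minimum, and this is a starting point of its own. Counted from there, the same saddle point has a 10.0 kcal/mol barrier at ωB97M-V/def2-TZVP//B3LYP-D3(BJ)/def2-SVP in the gas phase, in electronic energy, above the minimum at the reactant end of the path.

Now the level of theory, with the structures held fixed and only the energy evaluation changed. In the calculation, on the geometries optimised at B3LYP-D3(BJ)/def2-SVP, the saddle point's and those of the minima on both sides, the barrier in electronic energy above the reactant at its lowest located minimum in the gas phase comes to 12.6 kcal/mol at B3LYP-D3(BJ)/def2-SVP, 12.7 kcal/mol at B3LYP-D3(BJ)/def2-TZVP, 12.8 kcal/mol at M06-2X/6-311+G(d,p), 12.1 kcal/mol at ωB97X-D/def2-SVP and 10.3 kcal/mol at ωB97M-V/def2-TZVP.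

Each of these values can also be compared with the one from the level that produced the geometries. For the first comparison, set against B3LYP-D3(BJ)/def2-SVP, B3LYP-D3(BJ)/def2-TZVP//B3LYP-D3(BJ)/def2-SVP moves the barrier, counted from the reactant at its lowest located minimum, by 0.1 kcal/mol: the two values count as about the same; both barriers are in electronic energy in the gas phase. For the second, set against B3LYP-D3(BJ)/def2-SVP, M06-2X/6-311+G(d,p)//B3LYP-D3(BJ)/def2-SVP moves the barrier, counted from the reactant at its lowest located minimum, by 0.2 kcal/mol: the two values count as about the same; both barriers are in electronic energy in the gas phase. For the third, set against B3LYP-D3(BJ)/def2-SVP, ωB97X-D/def2-SVP//B3LYP-D3(BJ)/def2-SVP moves the barrier, counted from the reactant at its lowest located minimum, by 0.5 kcal/mol: the two values count as about the same; both barriers are in electronic energy in the gas phase.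

What remains is where the step leads, and it leads to `COCC1=NC=C[C@H]1C`.

The step shows a -47.6 kcal/mol reaction energy at ωB97M-V/def2-TZVP//B3LYP-D3(BJ)/def2-SVP in the gas phase, in electronic energy, between the minima at the two ends of the path.

The closure has a -38.3 kcal/mol reaction energy at B3LYP-D3(BJ)/def2-SVP in the gas phase, in electronic energy, between the minima at the two ends of the path.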